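`C[N:6]=[N+:3]=[N-:5].COC(=O)O[CH:8]=[CH2:1]>>COC(=O)O[C@H:8]1[N:6](C)[N:3]=[N:5][CH2:1]1`

`C[N:6]=[N+:3]=[N-:5].CN(C)C(=O)[CH:8]=[CH2:1]>>CN(C)C(=O)[C@@H:8]1[N:6](C)[N:3]=[N:5][CH2:1]1`

One class holds both reactions shown: taken from left to right as drawn, either one is a 1,3-dipolar cycloaddition of an azide to an alkene.

One group is swapped between the two, the group on C8: the methoxycarbonyloxy member has the methoxycarbonyloxy group there, the dimethylcarbamoyl member the dimethylcarbamoyl group. Left-hand side of each reaction: two molecules. One is methyl azide, the same in both members, with the methyl group on N6, N3 as the middle nitrogen and N5 as the end nitrogen. The other is the alkene, double bond C8-C1, with C1 as the methylene end. Right-hand side: one molecule, a five-membered ring of N6, N3, N5, C1 and C8. Two bonds form, N6-C8 and N5-C1. C8-C1 drops to a single bond, and N6-N3 drops to a single bond. The formal charges drawn on N3 and N5 are gone. Note for later: the swapped group sits directly on C8, an atom whose bonds change, on both sides of each reaction. On the left C8 is the alkene carbon; on the right it is the ring carbon bound to N6 and C1. In the methoxycarbonyloxy member an oxygen links the group to C8; in the dimethylcarbamoyl member its carbonyl carbon does.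

One definition serves both members: right-hand side less left-hand side, taken between the separate, relaxed molecules of the two sides; lower means further towards the negative; at 1.0 kcal/mol or less apart, two reaction energies are too close to call; the structures of reactants and products were optimised once, at B3LYP-D3(BJ)/def2-SVP, and both levels use them; what is compared throughout is the electronic reaction energy in the gas phase.

For the reaction energy at B3LYP/def2-SVP the calculation returns -26.6 kcal/mol for the methoxycarbonyloxy member and -20.6 kcal/mol for the dimethylcarbamoyl member; the methoxycarbonyloxy member's reaction energy is the lower of the two, by 6.0 kcal/mol.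

At B3LYP-D3(BJ)/def2-SVP the reaction energy of the methoxycarbonyloxy member is -32.7 kcal/mol and that of the dimethylcarbamoyl member -28.2 kcal/mol: the methoxycarbonyloxy member is lower in reaction energy by 4.5 kcal/mol.

The difference, the dimethylcarbamoyl member's reaction energy less the methoxycarbonyloxy member's, is itself a reaction energy: that of a formal exchange, the dimethylcarbamoyl member's reaction run forwards and the methoxycarbonyloxy member's run backwards.

As the level changes, the methoxycarbonyloxy member's reaction energy shifts by -6.1 kcal/mol, the dimethylcarbamoyl member's by -7.6 kcal/mol: the difference goes from +6.0 kcal/mol to +4.5 kcal/mol, a change of 1.5 kcal/mol.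

Within the class (837 counted pairs from 758 reactions), this change of level shifts a reaction energy by 7.1 kcal/mol and the difference within a pair by 0.6 kcal/mol, median sizes; in eight pairs out of ten the difference changes by at most 1.2 kcal/mol; ranking is possible at B3LYP/def2-SVP for 578 pairs: at B3LYP-D3(BJ)/def2-SVP the ranking comes out the same in 501, opposite in none, too close to call in 77; this pair was itself counted for the class.

If a further pair from the class is to be judged, no correction is applied: the difference at B3LYP/def2-SVP is taken over at B3LYP-D3(BJ)/def2-SVP, and eight times out of ten that misses by 1.2 kcal/mol or less; in 501 of the 578 ranked pairs the lower member stays the same; one reaction energy alone shifts by 7.1 kcal/mol in the median, at least double the 0.6 kcal/mol of a difference; the accuracy of either level is not what these counts test.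

Carried over unchanged, this pair's difference would be off by 1.5 kcal/mol, outside the 1.2 kcal/mol allowed; the methoxycarbonyloxy member stays the lower member, at B3LYP/def2-SVP and at B3LYP-D3(BJ)/def2-SVP.

How often such an estimate holds was counted on some computed cases of the class; for further cases it may hold less often.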